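`C[C:2]1=[C:3](c2ccccc2F)[N:9](C)[C:1](=[O:6])[C:5]1=O`

A: What has to change in this step, atom by atom?

B: Take N9-C1 and C1-C5 in the drawn reaction, `C[C:2]1=[C:3](c2ccccc2F)[N:9](C)[C:1](=[O:6])[C:5]1=O>>C[C:2](/[C:3](c1ccccc1F)=[N:9]/C)=[C:5]=O.[C-:1]#[O+:6]`: these are the two bonds that have to break, and none is drawn as forming between atoms that were apart.

The step drawn here, read from left to right, is a loss of carbon monoxide from a pyrrole-2,3-dione to an imidoylketene.

The reactant, `C[C:2]1=[C:3](c2ccccc2F)[N:9](C)[C:1](=[O:6])[C:5]1=O`, is a five-membered ring of N9, C1, C5, C2 and C3. C1 carries O6 as a carbonyl oxygen and is bonded to both N9 and C5, so cutting N9-C1 and C1-C5 takes C1 out of the ring with O6 still attached. C5 is the neighbouring ring carbonyl carbon, with an oxygen of its own. C2 bears a methyl group and is drawn double-bonded to C3. C3 bears a phenyl ring with fluorine at the ortho position, and N9 bears a methyl group. On the right stand two molecules. C1 and O6 leave as carbon monoxide, `[C-:1]#[O+:6]`, drawn with a triple bond between them, a formal negative charge on C1 and a formal positive charge on O6. The other product, `C/[N:9]=[C:3](/[C:2](C)=[C:5]=O)c1ccccc1F`, is an open chain. In it N9-C3 rises to a double bond, C2-C3 drops to a single bond and C5-C2 rises to a double bond. C5 now has two neighbours, C2 and its oxygen, and is double-bonded to each.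

One level serves throughout, B3LYP-D3(BJ)/def2-SVP, and the energies are electronic; the structures are the gas-phase ones throughout, and a solvent model is laid on them in single-point calculations; barriers are heights above the reactant at its lowest located minimum. This step has a barrier of 50.3 kcal/mol in the gas phase and one of 52.8 kcal/mol in a conductor-like polarizable continuum model of toluene: a change of +2.5 kcal/mol. Across the 245 steps counted in this class, the median of the shifts is +2.8 kcal/mol, and +2.1 kcal/mol to +3.2 kcal/mol is the span of eight in ten; this step belongs to those counted and lies within that span. With a further step of the class in view, add 2.8 kcal/mol to the value in the gas phase, and the result estimates that step's barrier in the conductor-like model of toluene; the margin that goes with the estimate is 0.7 kcal/mol, the farthest that the span runs from its median; the margin takes up the spread of the shift: how near a continuum model comes to a real solvent is another matter. This step's barrier by the rule is 50.3 kcal/mol plus 2.8 kcal/mol, which is 53.1 kcal/mol, and the calculation in the conductor-like model of toluene has 52.8 kcal/mol, so that 0.3 kcal/mol lies between the two, inside the margin; had nothing been added, 2.5 kcal/mol would lie between the two.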